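Problem as set: for the step `C=[C:2](C)[C:3]1(O)[CH:8]=[C:5]1N>>C=[C:2](C)[C:5]1(N)[CH:8]=[C:3]1O`, how high is the barrier, and what are the C5-C2 and C3-C2 distances at the transition state? Convention for the answer: energies are given in electronic energy at B3LYP-D3/TZVP in the gas phase, unless something else is named, and a barrier is counted from the reactant as the data set optimised it on its own. The energies are the RGD1 data set's own, at B3LYP-D3/TZVP; the set assigned the saddle point to this reaction with a trained classifier and reports no path followed from it at a DFT level; bond orders and charges are ours, at B3LYP-D3(BJ)/def2-SVP on the data set's geometries.

Solution. I read the structures before anything else. The reactant `C=[C:2](C)[C:3]1(O)[CH:8]=[C:5]1N` is a three-membered ring made of C3, C8 and C5. C3 is the saturated ring carbon; it bears the hydroxyl group and C2, the inner carbon of the isopropenyl group. C5 bears the amino group and is drawn with a double bond to C8. In the product `C=[C:2](C)[C:5]1(N)[CH:8]=[C:3]1O` the isopropenyl group sits on C5 beside the amino group, and the ring double bond is drawn between C3 and C8. So the bookkeeping is four bonds: C5-C2 forms, C3-C2 breaks, C3-C8 rises to a double bond, C5-C8 drops to a single bond. The reacting atoms C2, C3 and C5 make a ring of three atoms at the transition state.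

Question one: how high is the barrier? The forecaster pictured C2 partly bonded to both ring carbons at the saddle point. It reasoned that the ring would take up positive charge and that the migrating carbon would gather negative charge. The forecaster thought the amino and hydroxyl groups would steady the positive ring, and it mistakenly thought the isopropenyl group would spread the negative charge over its own double bond, though a vinyl anion holds its charge in a σ-type orbital orthogonal to the π bond. The forecaster concluded that the barrier should lie below that of a plain alkyl shift.

For this case the calculation gives a 73.6 kcal/mol barrier in electronic energy at B3LYP-D3/TZVP in the gas phase (above the reactant as the data set optimised it on its own). On the barrier: the blind forecast of 27.0 kcal/mol for the barrier in electronic energy at B3LYP-D3/TZVP in the gas phase (above the reactant as the data set optimised it on its own) came out 46.6 kcal/mol too low. For the two sides I note that the calculation gives an 8.0 kcal/mol reaction energy in electronic energy at B3LYP-D3/TZVP in the gas phase (between the molecules of the two sides, each as the data set optimised it on its own). The way back has a reverse barrier of 65.6 kcal/mol in electronic energy at B3LYP-D3/TZVP in the gas phase (above the product as the data set optimised it on its own).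

Question two: where does C2 sit between C3 and C5? The forecaster expected a fairly symmetric bridge. It reasoned that the forming bond should be a little longer than the breaking one, since it thought the amino-bearing carbon was the more electron-rich ring carbon.

The calculated saddle point shows lengths of 2.40 Å for C5-C2 and 2.43 Å for C3-C2 at the transition state. On the forming bond: the forecast of 2.12 Å for C5-C2 came out 0.28 Å too short. On the breaking bond: the forecast of 2.05 Å for C3-C2 came out 0.38 Å too short.

Question three: how much bonding and how much charge separation is there at the saddle point? A note on the terms: the charges are IAO charges and the bond orders are of Wiberg's kind, in the IAO basis, at B3LYP-D3(BJ)/def2-SVP on the data set's geometries. The calculation gives a bond order of 0.17 for C5-C2 at the transition state and a bond order of 0.14 for C3-C2. On how far each has come: C5-C2 has made 16% of its change in bond order, and C3-C2 has made 87% of its change in bond order. Inside the ring the calculation gives a bond order of 1.29 for C3-C8 and a bond order of 1.15 for C5-C8. For the charges it gives -0.30 e on C2, 0.31 e on C3 and 0.20 e on C5.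

The answer: a barrier of 73.6 kcal/mol in electronic energy at B3LYP-D3/TZVP in the gas phase (above the reactant as the data set optimised it on its own); C5-C2 at 2.40 Å and C3-C2 at 2.43 Å at the transition state.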